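`C=C/[CH:2]=[C:4](c1ccccc1)\[CH:6]=[CH:3]/[CH3:8]>>C=C[CH2:2]/[C:4](c1ccccc1)=[CH:6]\[CH:3]=[CH2:8]`

`C=C/[CH:2]=[C:4](CC)\[CH:6]=[CH:3]/[CH3:8]>>C=C[CH2:2]/[C:4](CC)=[CH:6]\[CH:3]=[CH2:8]`

Taken from left to right as drawn, the one reaction is a [1,5]-sigmatropic hydrogen shift and so is the other.

The single change between the two structures is the group on C4: a phenyl ring in the phenyl member, an ethyl group in the ethyl member. On the left-hand side of each reaction stands an open chain of seven carbons with three double bonds, a vinyl group on C2 and a methyl end at C8 that holds H8. On the right-hand side stands an isomer, again an open chain with three double bonds, with a methylene end at C8 and a methylene carbon at C2 between the vinyl group and C4. In both members H8-C2 forms and H8-C8 breaks. C8-C3 rises to a double bond, C6-C4 rises to a double bond, C3-C6 drops to a single bond and C4-C2 drops to a single bond. The phenyl ring or ethyl group stands on C4 on both sides, so it sits on an atom whose bonds change: in the left-hand structure C4 is double-bonded to C2, in the right-hand structure to C6. C4 is also next to C2, the carbon bonded to H8 on the right-hand side, and three bonds from C8.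

The four reaction energies are electronic energies, computed at B3LYP-D3(BJ)/def2-SVP; both reaction energies are defined alike: the difference between the reactant and the product, each at its lowest located minimum, with the left-hand side subtracted; the structures of reactants and products were optimised once, in the gas phase, and both media use them; lower means more negative or less positive, and a lower member is named only where the two differ by more than 1.0 kcal/mol.

The phenyl member has a reaction energy of 5.7 kcal/mol in the gas phase, the ethyl member one of 4.3 kcal/mol: a difference of 1.4 kcal/mol, and the ethyl member lies lower.

In a conductor-like polarizable continuum model of acetonitrile, 4.8 kcal/mol is computed as the reaction energy of the phenyl member, 3.9 kcal/mol as that of the ethyl member: a difference of 0.9 kcal/mol, too close to call.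

The difference, the ethyl member's reaction energy less the phenyl member's, is what a formal exchange would cost or give: the ethyl member's reaction forwards together with the phenyl member's backwards.

The phenyl member's reaction energy shifts by -0.9 kcal/mol between the gas phase and the conductor-like model of acetonitrile; the ethyl member's shifts by -0.4 kcal/mol; that takes the difference from -1.4 kcal/mol to -0.9 kcal/mol: a change of 0.5 kcal/mol.

In this class, where 146 pairs of 105 reactions are counted, a reaction energy shifts by 0.4 kcal/mol in the median, a difference by 0.3 kcal/mol (sizes only); eight in ten differences change by 0.7 kcal/mol at most; for the 81 pairs that can be ranked in the gas phase, the ranking in the conductor-like model of acetonitrile is the same in 62, reversed in none and too close to call in 19; this pair is part of that count.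

Looking ahead to the next pair of this class, carry the difference in the gas phase over unchanged; eight times out of ten the difference in the conductor-like model of acetonitrile lies within 0.7 kcal/mol of that; the lower member stays the lower in 62 of 81 pairs that can be ranked; single reaction energies are shifted more, but less than twice as much: 0.4 kcal/mol against 0.3 kcal/mol in the median; the accuracy of the continuum model is not what these counts test.

Carried over unchanged, this pair's difference would be off by 0.5 kcal/mol, within the 0.7 kcal/mol allowed; the ethyl member lies lower in the gas phase, while in the conductor-like model of acetonitrile no lower member can be named.

How often such an estimate holds was counted on some computed cases of the class; for further cases it may hold less often.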